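Here is my reaction, `CC(=O)[C:6]#[N+:7][O-:8].FC(F)(F)[CH:2]=[CH2:1]>>CC(=O)[C:6]1=[N:7][O:8][C@@H:2](C(F)(F)F)[CH2:1]1`: which bonds change, and how high is the barrier?

Two bonds have to be made, C6-C1 and O8-C2. No bond breaks outright. C6-N7 drops to a double bond and C1-C2 drops to a single bond, both in the same step. N7-O8 is drawn as a single bond on both sides, so the drawing shows no change there.

Now look at where those labels sit. The nitrile oxide is a chain: a methyl group, a carbonyl carbon, then C6, N7 and O8. C6 carries the acetyl group and is triple-bonded to N7. N7 bears a formal positive charge and O8 a formal negative charge, and the two ends of this three-atom unit are C6 and O8. The alkene has two carbons. C1 is the methylene end, with two hydrogens, and C2 bears one hydrogen and the trifluoromethyl group.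

Next, join the ends as the product is drawn. C6 takes C1 as a new neighbour and O8 takes C2, while N7 gains no new neighbour and stays between C6 and O8. The product is a ring of five atoms, running C6, N7, O8, C2, C1 and back to C6. The double bond of that ring is C6-N7, and N7 and O8 are drawn neutral. The acetyl group on C6 and the trifluoromethyl group on C2 are drawn unchanged on both sides, and C2 is a stereocentre in the product, drawn as one configuration.

At the saddle point the reacting atoms form a ring of five atoms. What remains is the height of that saddle point.

Energies are electronic, at B3LYP-D3(BJ)/def2-SVP; the barrier is counted from the complex of the two partners; each number in a solvent rests on single points at the gas-phase geometries and is set against the gas phase; 0.5 kcal/mol or less counts as about the same. The calculation finds a barrier of 12.6 kcal/mol in the gas phase. With the conductor-like model, acetonitrile lowers the barrier by 1.2 kcal/mol; toluene lowers it by 0.6 kcal/mol. With SMD, acetonitrile lowers the barrier by 1.1 kcal/mol; toluene lowers it by 0.2 kcal/mol: the second counts as about the same as in the gas phase. The conductor-like model and SMD lie within 0.5 kcal/mol of each other in the barrier, for each solvent. The charges are IAO charges. The labelled atoms are C6, N7 and O8 of the nitrile oxide and C1 and C2 of the alkene, and at them C6-C1 and O8-C2 form, while C6-N7 drops to a double bond and C1-C2 drops to a single bond. Signs aside, the labelled atoms bear 0.18 e less charge at the transition state than at the reactant end of the path. Take 100 steps computed alike whose labelled atoms bear over 0.10 e less charge, signs aside, at the transition state: acetonitrile in the conductor-like model lowers the barrier in 31 of them, leaves it about the same in 36 and raises it in 33; this step is among the 31 with the lower barrier; in SMD acetonitrile lowers this step's barrier.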